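The groups on and next to the reacting atoms can be read straight off the drawing: `[CH:3]#[N+:8][CH2-:9].CO/[CH:6]=[CH:2]/C#N>>CO[C@H:6]1[CH2:9][N:8]=[CH:3][C@@H:2]1C#N`. As drawn, from left to right, this step is a 1,3-dipolar cycloaddition of a nitrile ylide to an alkene. The ylide `[CH:3]#[N+:8][CH2-:9]` is an open chain of three heavy atoms with hydrogen as its only substituent. C3 carries one hydrogen and is triply bonded to N8, N8 carries the formal positive charge, and C9 is a methylene end with the formal negative charge. The alkene `CO/[CH:6]=[CH:2]/C#N` has its double bond between C6 and C2, and each of these two carbons carries one hydrogen. C6 bears the methoxy group, attached through oxygen, and C2 bears the cyano group, attached through carbon. As drawn, these two groups stand trans across the double bond. Neither starting molecule contains a ring.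

Two new carbon-carbon bonds join the partners. C3-C2 forms between the hydrogen-bearing end of the ylide and the alkene carbon with the cyano group. C9-C6 forms between the methylene end and the alkene carbon with the methoxy group. C2-C6 drops to a single bond. The methoxy and cyano groups take no part in these changes, and each stays on its own carbon.

What is new in the product `CO[C@H:6]1[CH2:9][N:8]=[CH:3][C@@H:2]1C#N` is a five-membered ring with one nitrogen, closed by the two new bonds. It holds a double bond between N8 and C3, the formal charges are gone, and C2 and C6 are now stereocentres.

Barriers from the separated molecules, in electronic energy, in the gas phase, on geometries optimised at B3LYP-D3(BJ)/def2-SVP. This step's barrier is 9.6 kcal/mol at M06-2X/def2-TZVP and 9.5 kcal/mol at ωB97M-V/def2-TZVP: it moves by -0.1 kcal/mol. That move has a median of -0.2 kcal/mol in its class (102 steps computed alike) and runs from -0.5 kcal/mol to +0.1 kcal/mol in eight of ten: this step lies inside that span. The class's median move, -0.2 kcal/mol, is small: what counts on a next step of this class computed alike is the allowance: the barrier at M06-2X/def2-TZVP with the median added came within 0.3 kcal/mol of the barrier at ωB97M-V/def2-TZVP in eight of ten or more of these steps. On this step itself 9.6 kcal/mol with the median added gives 9.4 kcal/mol, 0.1 kcal/mol from the 9.5 kcal/mol at ωB97M-V/def2-TZVP: within that allowance.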